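Start with the bonds, and keep your eye on the labels in `CC(=O)/[CH:5]=[N+:6](/C)[O-:9].COC(=O)C[C:7]#[C:4]C>>COC(=O)C[C:7]1=[C:4](C)[C@H:5](C(C)=O)[N:6](C)[O:9]1`. Two bonds have to be made, C5-C4 and O9-C7. What else changes in the drawing? C5-N6 drops to a single bond, and C4-C7 goes from a triple bond to a double bond. Does any atom leave? None does: every atom of the two reactants stands in the product. N6 carries a formal plus charge and O9 a formal minus charge on the left, and on the right both charges are gone. C4 bears a methyl group, C7 bears the methylene that carries the ester group, and the new ring holds C5, N6, O9, C7 and C4.

As drawn, from left to right, this step is a 1,3-dipolar cycloaddition of a nitrone to an alkyne.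

The saddle point of this step and the minima on both sides were optimised at B3LYP-D3(BJ)/def2-SVP in the gas phase. Every other level you meet today is a single point on those same geometries. At the saddle point the reacting atoms form a ring of five atoms, and the carbonyl group on C5 is s-trans.

What is open? How high is the barrier, and what does a change of level do to that number? What becomes of the reaction energy? One convention covers what comes: here the level is B3LYP-D3(BJ)/def2-SVP in the gas phase, energies are told in electronic energy and a barrier is measured from the separated molecules, save where something else is named.

Leave the geometries alone and change the level: what do you get? Begin with the two levels that differ from each other in basis set alone. The calculation has it that from B3LYP-D3(BJ)/def2-SVP to B3LYP/6-31G(d)//B3LYP-D3(BJ)/def2-SVP the barrier, counted from the separated molecules, rises by 10.0 kcal/mol (this shift includes the effect of dropping the dispersion correction); both barriers are in electronic energy in the gas phase. For the second of them, from B3LYP-D3(BJ)/def2-SVP to B3LYP/def2-SVP//B3LYP-D3(BJ)/def2-SVP the barrier, counted from the separated molecules, rises by 10.4 kcal/mol; both barriers are in electronic energy in the gas phase. Next comes a level that differs from the geometry's own in basis set alone. There, from B3LYP-D3(BJ)/def2-SVP to B3LYP-D3(BJ)/def2-TZVP//B3LYP-D3(BJ)/def2-SVP the barrier, counted from the separated molecules, rises by 5.9 kcal/mol; both barriers are in electronic energy in the gas phase. The final one differs from that level in functional alone. Here, from B3LYP-D3(BJ)/def2-SVP to ωB97M-V/def2-TZVP//B3LYP-D3(BJ)/def2-SVP the barrier, counted from the separated molecules, rises by 4.8 kcal/mol; both barriers are in electronic energy in the gas phase.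

What are the barriers themselves, level by level? Starting from the geometry's own level and keeping the same order, on the geometries optimised at B3LYP-D3(BJ)/def2-SVP, the saddle point's and those of the minima on both sides, the barrier in electronic energy above the separated molecules in the gas phase comes to 4.9 kcal/mol at B3LYP-D3(BJ)/def2-SVP, 14.9 kcal/mol at B3LYP/6-31G(d), 15.3 kcal/mol at B3LYP/def2-SVP, 10.8 kcal/mol at B3LYP-D3(BJ)/def2-TZVP and 9.7 kcal/mol at ωB97M-V/def2-TZVP.

Now the reaction energy, with the levels in that order once more. You begin with a -49.0 kcal/mol reaction energy at B3LYP-D3(BJ)/def2-SVP in the gas phase, in electronic energy, between the separate, relaxed molecules of the two sides. Next you read a -40.5 kcal/mol reaction energy at B3LYP/6-31G(d)//B3LYP-D3(BJ)/def2-SVP in the gas phase, in electronic energy, between the separate, relaxed molecules of the two sides. Beside it stands a -39.4 kcal/mol reaction energy at B3LYP/def2-SVP//B3LYP-D3(BJ)/def2-SVP in the gas phase, in electronic energy, between the separate, relaxed molecules of the two sides. The calculation continues with a -41.4 kcal/mol reaction energy at B3LYP-D3(BJ)/def2-TZVP//B3LYP-D3(BJ)/def2-SVP in the gas phase, in electronic energy, between the separate, relaxed molecules of the two sides. The final single point yields a -51.7 kcal/mol reaction energy at ωB97M-V/def2-TZVP//B3LYP-D3(BJ)/def2-SVP in the gas phase, in electronic energy, between the separate, relaxed molecules of the two sides.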